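In `O=c1o[cH:6][cH:5][cH:9][cH:3]1.CC(=O)N(C)[C:1](C)=[CH2:2]>>CC(=O)N(C)[C@:1]1(C)[C@@H:3]2C(=O)O[C@@H:6]([CH:5]=[CH:9]2)[CH2:2]1` the bonds to make are C3-C1 and C6-C2, and no bond breaks outright. The rest of the change is in bond order: C1-C2 drops to a single bond, C3-C9 drops to a single bond, C5-C6 drops to a single bond, and C9-C5 rises to a double bond.

As drawn, from left to right, this step is a Diels-Alder reaction of a 2-pyrone with an alkene.

Take the pyrone partner, `O=c1[cH:3][cH:9][cH:5][cH:6]o1`, as it comes out of the bottle. It is a six-membered ring that holds one oxygen, and the carbon beside that oxygen carries a carbonyl group, so the ring is a cyclic ester. The four remaining ring carbons each carry one hydrogen and run in a chain: C6, C5, C9, C3. The two ends of that chain are the carbons that get new bonds. C6 is bonded directly to the ring oxygen. C3 is bonded directly to the carbonyl carbon. C5 and C9 lie in the middle of the chain, and neither of them gets a new bond to the alkene.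

The other partner, `[CH2:2]=[C:1](C)N(C)C(C)=O`, is a small alkene with two very different ends. C2 is a bare methylene end with two hydrogens and no substituent. C1 carries a methyl group and an amide nitrogen, and that nitrogen in turn carries a methyl group and an acetyl group. So the pairing as drawn joins the substituted alkene carbon C1 to C3, the ring carbon beside the carbonyl, and joins the methylene end C2 to C6, the ring carbon beside the oxygen.

The product, `CC(=O)N(C)[C@@:1]1(C)[CH2:2][C@@H:6]2[CH:5]=[CH:9][C@H:3]1C(=O)O2`, is a bridged bicycle. C3 and C6 become the bridgeheads, each keeping one hydrogen, and three bridges tie them to each other: C9 and C5, now the alkene of the product; the carbonyl carbon and the ring oxygen, still the ester; and C1 and C2, the former alkene. C1 now has four carbon or nitrogen neighbours and no hydrogen: the methyl group, the amide nitrogen, C2 and C3. C2 stays a methylene, now within the ring.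

Counted from the complex of the two partners, the energies are electronic, at B3LYP-D3(BJ)/def2-SVP in the gas phase; how far a bond has come is measured by the share made of its change in Wiberg bond order from end to end of the path. 23.1 kcal/mol up to the saddle point, -8.2 kcal/mol from end to end of the path. The saddle point in numbers: C3-C1 2.95 Å (bond order 0.15) and C6-C2 1.88 Å (bond order 0.57). The 32 steps of its class, computed alike, have a median of 40% for how far the two forming bonds have come at the saddle point, and eight of ten lie between 37% and 42%; here it is 37% on the mean: this step lies at the lower edge of that span, within a point of its end. These steps split at their median reaction energy, -13.6 kcal/mol: the more downhill half has its saddle points at a median of 40%, the other half at 42%: in this class the bonds have come less far at the saddle points of the more downhill steps; this step is of the less downhill half. Its class beside two others computed alike, in the order of their median reaction energies; each gives that median and the median of how far the bonds have come at the saddle points: a 1,3-dipolar cycloaddition of a diazo compound to an alkyne, 248 steps: -44.2 kcal/mol, 26%; this step's class, 32 steps: -13.6 kcal/mol, 40%; a loss of dihydrogen from a cyclohexa-1,4-diene to an arene, 82 steps: -2.6 kcal/mol, 48%. In this step's class the bonds have come within 3 points of the class's median in eight of ten or more of the steps: so much to allow for on a next step of the class; less far the more downhill that next step is. With the geometries unchanged, a better level, ωB97M-V/def2-TZVP, gives this step a barrier of 28.0 kcal/mol and a reaction energy of -15.8 kcal/mol. At ωB97M-V/def2-TZVP the median reaction energy for this step's class would be about -21 kcal/mol in place of -13.6 kcal/mol.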